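Notes to self on one step, drawn with its atom labels: `c1ccc([C:5]#[N+:1][S-:9])cc1.C/[CH:4]=[CH:7]\c1ccco1>>C[C@H:4]1[S:9][N:1]=[C:5](c2ccccc2)[C@H:7]1c1ccco1`.

The forecaster thought the linear dipole on the left should be a high-energy, short-lived species, so its reaction with the alkene should come easily. As drawn, from left to right, this step is a 1,3-dipolar cycloaddition of a nitrile sulfide to an alkene. Partner A is `[S-:9][N+:1]#[C:5]c1ccccc1`, which bears N1, C5 and S9, and partner B is `C/[CH:4]=[CH:7]\c1ccco1`, which bears C4 and C7.

Reading the drawing: the phenyl ring sits on C5, and N1 stands between C5 and S9. On the alkene, C4 carries the methyl group and C7 the furyl ring. Two bonds form, C5-C7 and S9-C4, while C7-C4 drops to a single bond and C5-N1 drops from a triple to a double bond. The product is a five-membered ring with sulfur bonded to nitrogen.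

The forecaster reasoned that the furyl group would raise the occupied pi level of partner B, which should favour interaction with the low-lying empty orbital of partner A centred on C5. The forecaster expected the cis pair of substituents to add a little to the barrier, but it still reasoned that the climb from the complex of the two partners should stay easy. The forecaster judged C5-C7 to be the primary orbital interaction, so it expected that bond to be the tighter of the two at the transition state. The forecaster reasoned that S9-C4 should stay extended there, since a large, soft sulfur would have a long equilibrium bond anyway. The forecaster reasoned that gaining two sigma bonds for two pi bonds would make the step strongly exothermic, and it concluded that the transition state should lie early.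

Now the computed path. Along the path the bonds change in one stage. On to the energies. Unless the sentence names something else, read every energy as electronic energy at ωB97M-V/def2-TZVP on geometries from B3LYP-D3(BJ)/def2-SVP in the gas phase and every barrier as measured from the complex of the two partners. The step comes with a reaction energy of -40.7 kcal/mol in electronic energy between the minima at the two ends of the path at ωB97M-V/def2-TZVP//B3LYP-D3(BJ)/def2-SVP in the gas phase.

Splitting the saddle point into its two partners comes next. The electronic distortion energy of partner B at B3LYP-D3(BJ)/def2-SVP in the gas phase, 9.9 kcal/mol, is smaller than that of partner A, 18.6 kcal/mol. Between those two shapes the calculation has an electronic interaction energy of -21.7 kcal/mol between the two distorted partners at the transition state at B3LYP-D3(BJ)/def2-SVP in the gas phase. The 18.6 kcal/mol of electronic energy to distort partner A, the 9.9 kcal/mol of electronic energy to distort partner B and the electronic interaction energy of -21.7 kcal/mol between them add up to the barrier of 6.8 kcal/mol in electronic energy above the separated molecules at B3LYP-D3(BJ)/def2-SVP in the gas phase.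

The height to remember for this step is a barrier of 17.5 kcal/mol in electronic energy above the complex of the two partners at ωB97M-V/def2-TZVP//B3LYP-D3(BJ)/def2-SVP in the gas phase. The blind forecast of 12.0 kcal/mol for the barrier in electronic energy above the complex of the two partners at ωB97M-V/def2-TZVP//B3LYP-D3(BJ)/def2-SVP in the gas phase was 5.5 kcal/mol too low.

Geometry next. The optimised saddle point has C5-C7 measuring 2.27 Å at the transition state. The forecast of 2.20 Å for C5-C7 was 0.07 Å too short, which counts as a hit. At the sulfur end the same structure has S9-C4 measuring 2.55 Å. The forecast of 2.65 Å for S9-C4 was 0.10 Å too long, which counts as a hit. In the finished ring the two new bonds stand at C5-C7 measuring 1.54 Å at the product end of the path and S9-C4 measuring 1.86 Å.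

Last question, the look of the saddle point in terms of bonding. By bond order is meant the Wiberg bond order in the IAO basis, by charge the IAO charge, at B3LYP-D3(BJ)/def2-SVP. The new bonds show a bond order of 0.28 for C5-C7 at the transition state and a bond order of 0.35 for S9-C4. The bonds the partners brought along stand at a bond order of 2.15 for C5-N1 and a bond order of 1.48 for C7-C4. Put as progress, C5-C7 has made 29% of its change in bond order, and S9-C4 has made 36% of its change in bond order. On average the two forming bonds stand at 33% of their change in bond order, with a synchronicity of 0.89 at the transition state. The blind forecast that the transition state would be early holds: the transition state is early.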